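`CC(C)(C)[N+:8](=[CH2:7])[O-:5].Cl[C:1]#[CH:6]`

Two bonds have to be made: C7-C1 forms and O5-C6 forms. No bond of either partner is cut outright. The partners are `CC(C)(C)[N+:8](=[CH2:7])[O-:5]` and `Cl[C:1]#[CH:6]`. Joining C7 to C1 and O5 to C6 closes the ring of `CC(C)(C)[N:8]1[CH2:7][C:1](Cl)=[CH:6][O:5]1`. As drawn, C7-N8 drops to a single bond, and the triple bond C1-C6 is left as a double bond. At the saddle point the reacting atoms form a ring of five atoms.

How high is this saddle point, and what does the answer depend on? One convention is needed at the start: barriers are counted from the separated molecules; unless something else is named they are given in electronic energy, in the gas phase, at ωB97M-V/def2-TZVP//B3LYP-D3(BJ)/def2-SVP.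

What is the bare climb? For this step the calculation finds a 13.1 kcal/mol barrier in electronic energy above the separated molecules at ωB97M-V/def2-TZVP//B3LYP-D3(BJ)/def2-SVP in the gas phase.

What does the zero-point energy do to it? With that term included the same saddle point stands at a 14.2 kcal/mol barrier in electronic energy with zero-point energy above the separated molecules at ωB97M-V/def2-TZVP//B3LYP-D3(BJ)/def2-SVP in the gas phase.

What comes next on the ladder? The enthalpy of activation is the difference in heat content between the transition state and its starting point, thermal terms included. Here it amounts to a 13.6 kcal/mol barrier in enthalpy above the separated molecules at ωB97M-V/def2-TZVP//B3LYP-D3(BJ)/def2-SVP in the gas phase.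

Where does the free energy put the saddle point? The harmonic treatment yields a 25.0 kcal/mol barrier in free energy (harmonic, 1 atm) above the separated molecules at ωB97M-V/def2-TZVP//B3LYP-D3(BJ)/def2-SVP in the gas phase.

Does the handling of the low modes matter? Treated the other way, the step has a 25.5 kcal/mol barrier in free energy (low modes after Grimme, 1 atm) above the separated molecules at ωB97M-V/def2-TZVP//B3LYP-D3(BJ)/def2-SVP in the gas phase.

And the standard state? With the same treatment of the low modes, the other standard state brings a 23.6 kcal/mol barrier in free energy (low modes after Grimme, 1 M) above the separated molecules at ωB97M-V/def2-TZVP//B3LYP-D3(BJ)/def2-SVP in the gas phase.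

From where is all this counted? The two molecules can meet in a complex ahead of the saddle point, and that complex is a second starting point. From it the computed climb is a 19.4 kcal/mol barrier in electronic energy above the complex of the two partners at ωB97M-V/def2-TZVP//B3LYP-D3(BJ)/def2-SVP in the gas phase. In free energy the same change of starting point leads to a 21.2 kcal/mol barrier in free energy (low modes after Grimme, 1 atm) above the complex of the two partners at ωB97M-V/def2-TZVP//B3LYP-D3(BJ)/def2-SVP in the gas phase.

How far apart do the two starting points lie at the level of the geometry? There, counted from the complex of the two partners the barrier in electronic energy at B3LYP-D3(BJ)/def2-SVP in the gas phase is 8.1 kcal/mol higher than counted from the separated molecules. One caution: in a basis of this size each partner borrows the other's basis functions once the two are close, which lowers the complex and the transition state by a few kcal/mol against the separated molecules (basis-set superposition).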